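The question is what happens, bond by bond, along the path of the step `c1cc([C:5]#[CH:8])co1.C[BH:9]C>>C[B:9](C)[C:5](c1ccoc1)=[CH2:8]`, and how high its barrier lies. C5 carries the furan ring and is joined by a triple bond to C8, the terminal carbon, which carries one hydrogen of its own. B9 carries two methyl groups and the hydrogen H9. On the product side, C5 bears both the furan ring and B9, C8 is a methylene end, and these two carbons are joined by a double bond. Three bonds must change: C5-B9 forms, C8-H9 forms and B9-H9 breaks.

The step drawn here, read from left to right, is a hydroboration of an alkyne by a free monomeric borane, boron and hydrogen adding to one side over four centres.

The forecaster reasoned that boron would have to reach C5 beside the ring, the less comfortable site. It argued that the furan ring would enrich C8 more than C5 by donation. It judged that electrophilic boron would by nature prefer C8, and it concluded that the barrier should stand above that of a simple addition to a terminal alkyne. The forecaster expected C5-B9 to develop first, since electrophilic boron engaging the triple bond should drive the step. It reasoned that the binding of boron would loosen B9-H9 before C8 took up the hydrogen. C8-H9 should form only at the end. The path should then run in two stages through one transition state, boron attachment and then hydride delivery. The forecaster concluded that strong new bonds should make the step strongly exothermic and the transition state early.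

Turning to the calculation, energies are given in electronic energy at B3LYP-D3(BJ)/def2-SVP in the gas phase, unless something else is named, and a barrier is counted from the complex of the two partners. By bond order is meant the Wiberg bond order in the IAO basis.

The atoms to watch are B9 with C5 and H9 with C8. At 26% of the stretch of the path in which the bonds change the electronic energy at B3LYP-D3(BJ)/def2-SVP in the gas phase is 6.4 kcal/mol above the complex of the two partners, with C5-B9 at 2.05 Å (bond order 0.33), C8-H9 at 2.11 Å (0.04), B9-H9 at 1.23 Å (0.88).

Where does the transition state lie? The transition state comes at 35% of the stretch of the path in which the bonds change. The blind forecast that the transition state would be early holds: the three forming and breaking bonds have made 21% of their change in bond order at the transition state, on average: by that measure (under 40% early, over 60% late) it is early; where it lies on the way, in per cent of the stretch, is another measure.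

How high is the barrier? The calculation arrives at a 7.1 kcal/mol barrier in electronic energy above the complex of the two partners at ωB97M-V/def2-TZVP//B3LYP-D3(BJ)/def2-SVP in the gas phase. Beside it stands a 6.8 kcal/mol barrier in electronic energy above the complex of the two partners at B3LYP-D3(BJ)/def2-SVP in the gas phase. The blind forecast of 12.0 kcal/mol for the barrier in electronic energy above the complex of the two partners at B3LYP-D3(BJ)/def2-SVP in the gas phase lies 5.2 kcal/mol over the calculated value.

Do the bonds change together or one after the other? Along the path C5-B9 changes before C8-H9. The blind forecast that B9-H9 would change before C8-H9 along the path stays open: the calculation does not settle it. As for the shape of the path, the forecast that the path would run in two stages does not hold: the path has a single stage.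

Now H9, between B9 and C8, and the bond from B9 to C5. At 97% of the stretch of the path in which the bonds change the electronic energy at B3LYP-D3(BJ)/def2-SVP in the gas phase is 29.3 kcal/mol below the complex of the two partners, with C5-B9 at 1.55 Å (bond order 0.93), C8-H9 at 1.11 Å (0.91), B9-H9 at 2.10 Å (0.04). At 97% of that stretch the path is not yet at its end: the energy there lies 16.5 kcal/mol above the minimum at the product end of the path. The calculation gives a reaction energy in electronic energy between the minima at the two ends of the path at B3LYP-D3(BJ)/def2-SVP in the gas phase that comes to -45.8 kcal/mol.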